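At what point of its path does the saddle point of `C/[N+:2]([CH2-:6])=[CH:9]/C#N.CC(=O)O[CH:4]=[CH2:5]>>CC(=O)O[C@H:4]1[CH2:6][N:2](C)[C@@H:9](C#N)[CH2:5]1` lie, and where does that point stand among the steps of its class?

Start with the groups on and next to the reacting atoms. In `C/[N+:2]([CH2-:6])=[CH:9]/C#N`, N2 carries a methyl group, a single bond to C6 and a double bond to C9, and it bears the formal positive charge. C6 is a methylene end with the formal negative charge. C9 has one hydrogen and a cyano group, whose carbon is bonded directly to C9, so the cyano group sits on a reacting atom. The methyl group sits on N2, next to both reacting carbons of this molecule. In `CC(=O)O[CH:4]=[CH2:5]`, C4 and C5 are joined by a double bond. C4 has one hydrogen and the oxygen of an ester group, so that oxygen sits directly on C4, and the carbonyl carbon of the ester stands one atom beyond it. C5 is a plain methylene end with two hydrogens. Of the four reacting carbons, then, C9 and C4 each carry one group besides hydrogen, and C6 and C5 carry hydrogens alone.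

The step drawn here, read from left to right, is a 1,3-dipolar cycloaddition of an azomethine ylide to an alkene.

The account of the step can be read from the labels. Two bonds form: C9-C5 and C6-C4. The new bond C9-C5 joins the carbon with the cyano group to the plain methylene end of the second molecule. The new bond C6-C4 joins the methylene end of the first molecule to the carbon with the ester oxygen. C5-C4 drops to a single bond, and so does N2-C9. The product is `CC(=O)O[C@H:4]1[CH2:6][N:2](C)[C@@H:9](C#N)[CH2:5]1`, a five-membered ring that runs through C4, C6, N2, C9 and C5 and closes back on C4. In this ring N2 keeps its methyl group, C9 its cyano group and C4 its ester oxygen. C4 and C9 are both bonded to C5, and each is drawn as a stereocentre with one hydrogen. The product carries no formal charges. The transition state between the two ends has the exo shape.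

At B3LYP-D3(BJ)/def2-SVP in the gas phase: electronic energies, counted from the complex of the two partners; a bond's progress is the share made of its change in Wiberg bond order between the path's two ends. The barrier comes to 9.9 kcal/mol, the reaction energy to -43.4 kcal/mol. The saddle point has C9-C5 at 2.44 Å (bond order 0.27) and C6-C4 at 2.30 Å (bond order 0.31). 30%: so far, on the mean, the two forming bonds have come at the saddle point; over 258 steps of the class, computed alike, the median is 27%, and the middle eight tenths run from 20% to 30%: this step lies at the upper edge of that span, within a point of its end. Of these steps the half with a reaction energy of -43.0 kcal/mol or under has its saddle points at a median of 26%, the other half at 27%: within a point of each other: in this class the two halves do not part; this step is of the more downhill half. Beside two other classes computed alike, from the most downhill on, each with its median reaction energy and the median of how far the bonds have come at its saddle points: this step's class, 258 steps: -43.0 kcal/mol, 27%; a cycloreversion of a primary ozonide to a carbonyl oxide and a carbonyl compound, 32 steps: -10.1 kcal/mol, 54%; an azide-tetrazole ring closure, 382 steps: +0.9 kcal/mol, 36%. Within 7 points of the median of this step's class: there lie eight of ten or more of its steps, and so much a next step of the class has to allow for. For steps of this kind the more reliable ωB97M-V/def2-TZVP puts the reaction energy about 9 kcal/mol lower than B3LYP-D3(BJ)/def2-SVP does, which would make it about -52 kcal/mol for this step. At ωB97M-V/def2-TZVP the median reaction energy for this step's class would be about -52 kcal/mol in place of -43.0 kcal/mol. At ωB97M-V/def2-TZVP the median reaction energy for the azide-tetrazole ring closure would be about -5 kcal/mol in place of +0.9 kcal/mol, so over half of the steps counted for it are downhill, not uphill.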